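In `C[C:6](C)([OH:1])[C@H:9](C)[O:7]O>>C[C:6](C)([O:7]O)[C@@H:9](C)[OH:1]`, what does it take to make C6-O7 and C9-O1 and to break C6-O1 and C9-O7?

In this step, as in every member of its class, two carbon-oxygen bonds form and two carbon-oxygen bonds break; the members are steps that start from one molecule, all from two public data sets and recomputed here. The sorting looks at the changing bonds and at which of them share an atom, at nothing beyond in the molecule; the members hold up to 9 non-hydrogen atoms.

Now to the drawing itself, read patiently, atom by atom. C6, the carbon of a tertiary alcohol, bears two methyl groups, the hydroxyl oxygen O1 and its neighbour C9. C9, the carbon of a hydroperoxide, bears one hydrogen, one methyl group and O7, and O7 is the inner oxygen of the hydroperoxy group, whose outer oxygen carries the hydrogen. C6-O1 breaks and C9-O1 forms, which hands O1 over to C9. C9-O7 breaks and C6-O7 forms, which hands O7 over to C6. At the saddle point the reacting atoms C6, O1, C9 and O7 form a ring of four atoms. The product is an isomer of the reactant: C6 now bears the hydroperoxy group through O7, and C9 now bears the hydroxyl group through O1. C9 is a stereocentre in both molecules, and its configuration as drawn is inverted, with O1 standing in the opposite sense to O7.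

B3LYP-D3(BJ)/def2-SVP, gas phase, for energies, geometries and harmonic frequencies alike; in this class one molecule passes through the saddle point, and both barriers count from the minimum at the reactant end of the path. Zero-point energy is what a molecule's vibrations keep at absolute zero; a barrier takes in its change from starting point to saddle point. The electronic barrier of this step, 75.1 kcal/mol, becomes 71.9 kcal/mol with zero-point energy: the correction amounts to -3.2 kcal/mol. -3.4 kcal/mol is the median correction over 127 of the class's steps, and -4.2 kcal/mol to -2.8 kcal/mol holds four in five of them; the step told here lies inside that range. On a further step of the class take 3.4 kcal/mol off the electronic barrier and keep a margin of 0.8 kcal/mol: that held in at least four of five counted steps. On this step the rule predicts 71.7 kcal/mol, the calculation finds 71.9 kcal/mol, 0.2 kcal/mol away, inside the margin.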